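`CC(=O)O/[CH:6]=[CH:4]/[CH:8]=[CH:2]/C.FC(F)[CH:5]=[O:1]`

One group changes and nothing else: the group on C5. In one member it is difluoromethyl, in the other oxazol-2-yl. I write the reaction out for the difluoromethyl member: `CC(=O)O/[CH:6]=[CH:4]/[CH:8]=[CH:2]/C.FC(F)[CH:5]=[O:1]>>CC(=O)O[C@@H:6]1[CH:4]=[CH:8][C@H:2](C)[C@@H:5](C(F)F)[O:1]1`. Its aldehyde is `O=CC(F)F`, and the oxazol-2-yl member brings `O=Cc1ncco1` instead. The diene `C/C=C/C=C/OC(C)=O` is the same in both.

I read the atoms. C5 is the aldehyde carbon, joined by a double bond to O1. One end of the diene is C2, carrying the methyl group. The other end is C6, carrying the ester oxygen. Two bonds form: C2-C5 and C6-O1. I walk round the new ring: O1, C5, C2, C8, C4, C6. That is six atoms, with C6 joined back to O1. Inside it, C4-C8 rises to a double bond, while C2-C8 and C4-C6 each drop to a single bond. C5-O1 drops to a single bond too.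

Now the change itself. The difluoromethyl group is one carbon with two fluorines and a hydrogen. The oxazol-2-yl group is a five-membered ring, attached through its carbon between oxygen and nitrogen. Either way the group stands directly on C5, an atom that gains a bond.

So I have three questions. What does this swap do to the barrier? What does it do at the transition state? Where does each reaction end?

Energies need a convention. Unless something else is named, barriers are counted from the separated molecules and given in electronic energy, in the gas phase, at ωB97M-V/def2-TZVP//B3LYP-D3(BJ)/def2-SVP. I take the barrier question now. In the calculation, from the difluoromethyl member to the oxazol-2-yl member the barrier in electronic energy above the separated molecules at ωB97M-V/def2-TZVP//B3LYP-D3(BJ)/def2-SVP in the gas phase goes up by 1.1 kcal/mol, from 17.2 kcal/mol to 18.3 kcal/mol.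

On to the transition states. In the difluoromethyl member the reacting atoms form a ring of six atoms, exo. In the oxazol-2-yl member they form a ring of six atoms, exo.

Bond orders and charges come next. The charges are IAO charges and the bond orders are of Wiberg's kind, in the IAO basis, at B3LYP-D3(BJ)/def2-SVP. The bond at the changed atom is C2-C5, so I ask about it straight away. Then C6-O1, at the oxygen. How far has each come, and what charge sits on C2, C6, C5 and O1? In the computed structures, the two members are about the same in the mean share of their change in bond order that the two forming bonds have made, the charge on C2, the charge on C6, the charge on C5 and the charge on O1, all at the transition state.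

How evenly do C2-C5 and C6-O1 change in each member? At the saddle points, the synchronicity at the transition state of the oxazol-2-yl member, 0.93, is larger than that at the transition state of the difluoromethyl member, 0.81.

Now the far end of the path. Each product holds the six-membered ring, with the group still on C5. Computed between the relaxed molecules, the reaction energy in electronic energy between the separate, relaxed molecules of the two sides at ωB97M-V/def2-TZVP//B3LYP-D3(BJ)/def2-SVP in the gas phase for the oxazol-2-yl member, -32.7 kcal/mol, is higher than that for the difluoromethyl member, -37.3 kcal/mol.

I finish with the two barriers once again, now from the method that made the geometries. In the calculation, the barrier in electronic energy above the separated molecules at B3LYP-D3(BJ)/def2-SVP in the gas phase for the difluoromethyl member, 9.7 kcal/mol, is lower than that for the oxazol-2-yl member, 13.7 kcal/mol.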